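Let us begin with what the forecaster had on the board: the drawing and the list of bonds that change. What it could not see is any number from the calculation. We write the step as `FC(F)(F)c1cccc(-c2cccc[n:3]2)c1.[CH2:8]1[O:7][O:4]1>>FC(F)(F)c1cccc(-c2cccc[n+:3]2[O-:7])c1.[CH2:8]=[O:4]`. The step drawn here, read from left to right, is an oxidation of a pyridine at nitrogen to its N-oxide by a dioxirane. Partner A is `FC(F)(F)c1cccc(-c2cccc[n:3]2)c1`, which bears N3, and partner B is `[CH2:8]1[O:7][O:4]1`, which bears O4, O7 and C8.

Before anything else, we read the drawing. Partner B is a three-membered ring of C8, O7 and O4. Partner A is a pyridine whose ring nitrogen is N3; the carbon next to N3 carries an aryl ring, and that aryl ring carries the trifluoromethyl group. On the right of the arrow, N3 bears O7, and C8 and O4 make up a carbonyl group. So N3-O7 forms, O7-O4 breaks, O7-C8 breaks, and O4-C8 rises to a double bond.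

Now the forecaster's reasoning. The forecaster pictured the lone pair of N3 attacking O7 along the axis of the oxygen-oxygen bond. It expected O7-O4 to stretch as N3-O7 grew in. O7-C8 should trail, because density would flow onto O4 and O4 would only then collapse onto C8. The forecaster concluded that O7-C8 would have lengthened very little at the transition state. The forecaster thought that attack on the weak oxygen-oxygen bond would be intrinsically easy. The aryl group next to N3 should hinder the approach, and the trifluoromethyl group should take some density from N3. The forecaster argued that bringing two molecules together would add to a free-energy barrier. It expected one bond largely broken, one hardly touched and the nitrogen-oxygen bond partly formed, and it concluded that the transition state would be central.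

Now we turn to the calculation, and we take the geometry ahead of the energies. On the bond between the two ring oxygens, we begin at O7-O4 at 1.50 Å at the reactant end of the path and arrive at O7-O4 at 1.96 Å at the transition state. The forecast of 1.95 Å for O7-O4 proved 0.01 Å too short, which counts as a hit. Next we go to the carbon-oxygen bond at O7, where the optimised structures give O7-C8 at 1.38 Å at the reactant end of the path and O7-C8 at 1.47 Å at the transition state. The forecast of 1.48 Å for O7-C8 proved 0.01 Å too long, which counts as a hit. Across the new bond, the path takes us through N3-O7 at 1.76 Å to N3-O7 at 1.27 Å at the product end of the path.

How high is the saddle point? Unless something else is named, barriers are counted from the separated molecules and given in free energy (low modes after Grimme, 1 M), in the gas phase, at ωB97M-V/def2-TZVP//B3LYP-D3(BJ)/def2-SVP. We start with the two partners as they stand there: the 2.9 kcal/mol of electronic energy to distort partner A, the 34.6 kcal/mol of electronic energy to distort partner B and the electronic interaction energy of -27.7 kcal/mol between them add up to the barrier of 9.8 kcal/mol in electronic energy above the separated molecules at B3LYP-D3(BJ)/def2-SVP in the gas phase. On the orbital side, the gap from the HOMO of partner A to the LUMO of partner B at B3LYP-D3(BJ)/def2-SVP, 6.0 eV, and the gap from the HOMO of partner B to the LUMO of partner A at B3LYP-D3(BJ)/def2-SVP, 5.9 eV, are about the same. Now the free energy. One set of structures, the saddle point and the minima on both sides as optimised at B3LYP-D3(BJ)/def2-SVP, gives a barrier in free energy (low modes after Grimme, 1 M) above the separated molecules in the gas phase of 20.3 kcal/mol at B3LYP-D3(BJ)/def2-SVP, 33.9 kcal/mol at M06-2X/6-31G(d), 25.3 kcal/mol at PBE0-D3(BJ)/def2-TZVP, 29.9 kcal/mol at ωB97X-D/def2-TZVP and 30.9 kcal/mol at ωB97M-V/def2-TZVP. The blind forecast of 20.0 kcal/mol for the barrier in free energy (low modes after Grimme, 1 M) above the separated molecules at ωB97M-V/def2-TZVP//B3LYP-D3(BJ)/def2-SVP in the gas phase proved 10.9 kcal/mol too low. For the whole step, the calculation gives a reaction energy that comes to -25.0 kcal/mol between the separate, relaxed molecules of the two sides, in free energy (low modes after Grimme, 1 M) at ωB97M-V/def2-TZVP//B3LYP-D3(BJ)/def2-SVP in the gas phase.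

What remains is the look of the saddle point. By bond order is meant the Wiberg bond order in the IAO basis, by charge the IAO charge, at B3LYP-D3(BJ)/def2-SVP. Around O7 we find an N3-O7 bond order of 0.54 at the transition state, an O7-O4 bond order of 0.42 and an O7-C8 bond order of 0.81. Between the other two ring atoms stands an O4-C8 bond order of 1.21. Now we ask how far each bond has travelled. O7-O4 has covered 57% of the way to its product bond order, while O7-C8 has covered 16% of the way to its product bond order. For the forming bond, N3-O7 has covered 42% of the way to its product bond order. On average the three forming and breaking bonds stand at 38% of their change in bond order. The blind forecast that the transition state would be central does not hold: the transition state is early.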